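Note to self, reading the drawing only: `CC(=O)[N-:7][N+:6](C)=[CH2:9].C[C:4]#[C:1]C(F)(F)F>>CC(=O)[N:7]1[N:6](C)[CH2:9][C:4](C)=[C:1]1C(F)(F)F`. Groups at the reacting atoms come up now. N7 carries an acetyl group and the formal negative charge. Its neighbour N6 carries one methyl group and the formal positive charge, and it is double-bonded to C9. C9 is a methylene end, with two hydrogens and no other substituent. So one molecule is an open chain of N7, N6 and C9, with the acetyl carbonyl carbon attached directly to N7. The other molecule is an alkyne with two different ends. C4 carries a methyl group, C1 carries a trifluoromethyl group, and the triple bond C4-C1 joins them. The three fluorines all sit on the carbon attached to C1.

The step drawn here, read from left to right, is a 1,3-dipolar cycloaddition of an azomethine imine to an alkyne.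

Now the bookkeeping, atom by atom. C9-C4 forms: the methylene end joins the alkyne carbon that bears the methyl group. N7-C1 forms: the nitrogen that bears the acetyl group joins the alkyne carbon that bears the trifluoromethyl group. C9-N6 drops to a single bond. C4-C1 drops to a double bond. So two bonds form and two others only change order, and no bond breaks outright. Both new bonds are drawn in the same step.

The product is a five-membered ring. Reading round it gives N7, N6, C9, C4, C1 and back to N7. The two nitrogens are neighbours in the ring, and the one double bond of the ring lies between C4 and C1. The formal charges on N6 and N7 are gone, and the product is drawn neutral. Every substituent stays where it was: the acetyl group on N7, the methyl group on N6, the methyl group on C4, the trifluoromethyl group on C1. C9 keeps its two hydrogens and now stands in the ring between N6 and C4. Nothing leaves and nothing is added, so every atom of the two molecules ends up in the one product.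

A bond's progress is the share made of its change in Wiberg bond order from end to end of the path; the energies, electronic, in the gas phase, at B3LYP-D3(BJ)/def2-SVP, count from the complex of the two partners. This step's barrier is 9.5 kcal/mol and its reaction energy -55.9 kcal/mol. The saddle point has C9-C4 at 2.24 Å (bond order 0.29) and N7-C1 at 2.35 Å (bond order 0.23). On the mean the two forming bonds have come 25% of their way at the saddle point; the 57 steps of its class computed alike show a median of 24%, eight of ten between 23% and 26%: this step lies at the upper edge of that span. Cut in two at their median reaction energy, -58.7 kcal/mol, these steps part so: the more downhill half has its saddle points at a median of 24%, the other half at 25%: in this class the two halves do not part clearly; this step is of the less downhill half. Its class beside two others computed alike, in the order of their median reaction energies; each gives that median and the median of how far the bonds have come at the saddle points: this step's own class, 57 steps: -58.7 kcal/mol, 24%; 162 steps of the kind a [3,3]-sigmatropic rearrangement of an allylic cyanate or thiocyanate to an isocyanate or isothiocyanate: -29.8 kcal/mol, 38%; 34 steps of the kind a [2+2] cycloreversion of a beta-lactam to an alkene and an isocyanate: +13.8 kcal/mol, 66%.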